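I look at the step as drawn and nothing else: `C[C:9](C)=[S+:8][O-:7].CO/[CH:6]=[CH:5]/C=O>>CO[C@H:6]1[C:9](C)(C)[S:8][O:7][C@@H:5]1C=O`. The first thing the forecaster thought was that C9 should be the electrophilic end of the dipole, because it stands next to the cationic sulfur. I keep that thought and read the drawing.

The step drawn here, read from left to right, is a 1,3-dipolar cycloaddition of a sulfine (a thiocarbonyl oxide) to an alkene.

Partner A is `C[C:9](C)=[S+:8][O-:7]`, which bears O7, S8 and C9, and partner B is `CO/[CH:6]=[CH:5]/C=O`, which bears C5 and C6.

C9 bears two methyl groups and is double-bonded to S8. S8 carries the positive charge. O7 carries the negative charge. C6 bears the methoxy group. C5 bears the aldehyde group and is double-bonded to C6. Two bonds form: C9-C6 and O7-C5. C9-S8 drops to a single bond. C6-C5 drops to a single bond. The product ring has five atoms: C9, S8, O7, C5 and C6. That is what the drawing gives me, and I fix it before going on.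

Now I follow the forecast to its end. O7 should be the nucleophilic end of the dipole, because it carries the negative charge. The forecaster mistook C6 for the electron-rich end of the alkene because it bears the methoxy group, which in fact enriches the far carbon, C5. It likewise mistook C5 for the electron-poor end because C5 stands next to the aldehyde, which in fact makes the far carbon, C6, electron-poor. From these mistaken premises the forecaster concluded that the pairing of C9 with C6 and O7 with C5 should suit both electronic demands. It reasoned that the carbon-carbon bond should be the more advanced one at the saddle point. The forecaster expected the O7-C5 bond to lag and to be the longer of the two. On the same premises the forecaster judged the partners a well-matched pair of a reactive sulfine and an activated alkene. It guessed its barrier from that match. The forecaster concluded that the transition state would be central.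

I turn to the calculation now and take one question at a time. At the saddle point the reacting atoms form a ring of five atoms, and the shape is endo, with the aldehyde carbonyl group s-trans to the reacting C6-C5 double bond. The path has a single stage.

I take the new carbon-carbon bond to begin with. The optimised structure has C9-C6 at 2.14 Å at the transition state. The forecast of 2.20 Å for C9-C6 was 0.06 Å too long, which counts as a hit.

Now the new carbon-oxygen bond. At the same point the structure shows O7-C5 at 2.09 Å. The forecast of 2.45 Å for O7-C5 was 0.36 Å too long.

I need the end of the road to judge those distances. The finished ring has C9-C6 at 1.56 Å at the product end of the path and O7-C5 at 1.42 Å.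

Distances are one measure, and I want a second one. By bond order is meant the Wiberg bond order in the IAO basis, by charge the IAO charge, at B3LYP-D3(BJ)/def2-SVP. For the two new bonds I find C9-C6 with a bond order of 0.43 at the transition state and O7-C5 with a bond order of 0.34. The three bonds already drawn in the partners carry C9-S8 with a bond order of 1.19, C6-C5 with a bond order of 1.34 and S8-O7 with a bond order of 1.12.

How far has each new bond come? C9-C6 has covered 46% of the way to its product bond order, and O7-C5 has covered 36% of the way to its product bond order. On average the two forming bonds stand at 41% of their change in bond order. The blind forecast that the transition state would be central holds: the saddle point is central.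

Charge is the next thing I check, partner by partner. Partner A has taken up 0.05 e of charge at the transition state, and partner B has given up 0.05 e of charge at the transition state.

Now I need energies, and I settle their terms before using any. Unless something else is named, an energy here is an enthalpy at M06-2X/def2-TZVP on geometries from B3LYP-D3(BJ)/def2-SVP in the gas phase, and a barrier is counted from the complex of the two partners. I begin with the frontier orbitals. The gap from the HOMO of partner A to the LUMO of partner B at B3LYP-D3(BJ)/def2-SVP, 5.1 eV, and the gap from the HOMO of partner B to the LUMO of partner A at B3LYP-D3(BJ)/def2-SVP, 5.0 eV, are about the same.

Next comes the price of reshaping each partner. The electronic distortion energy of partner A at B3LYP-D3(BJ)/def2-SVP in the gas phase, 23.7 kcal/mol, is larger than that of partner B, 15.4 kcal/mol. Against that price stands an electronic interaction energy of -17.3 kcal/mol between the two distorted partners at the transition state at B3LYP-D3(BJ)/def2-SVP in the gas phase.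

I want the two ends of the path next. The step as a whole comes out with a reaction energy of -7.4 kcal/mol in enthalpy between the minima at the two ends of the path at M06-2X/def2-TZVP//B3LYP-D3(BJ)/def2-SVP in the gas phase.

Two barriers remain, and I take them in turn. Counted from the separated molecules, the calculation has a barrier in electronic energy above the separated molecules at B3LYP-D3(BJ)/def2-SVP in the gas phase that comes to 21.9 kcal/mol. Counted from the complex, it arrives at a barrier in enthalpy above the complex of the two partners at M06-2X/def2-TZVP//B3LYP-D3(BJ)/def2-SVP in the gas phase that comes to 40.5 kcal/mol. The blind forecast of 15.0 kcal/mol for the barrier in enthalpy above the complex of the two partners at M06-2X/def2-TZVP//B3LYP-D3(BJ)/def2-SVP in the gas phase was 25.5 kcal/mol too low.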